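The reactant `[CH2:7]=[CH:1][CH2:8][O:6][C:3](=[CH2:2])c1ccc(C(=O)OC)cc1` gathers its reacting atoms in one chain. C3 bears the oxygen O6, a benzene ring with an ester group para to C3, and, through a double bond, the terminal methylene C2. O6 in turn bears an allyl group: its methylene C8 is joined to C1, and C1 is joined by a double bond to the terminal methylene C7. Counting along this chain from C2 through C3, O6, C8 and C1 to C7 gives six atoms, with the two alkene ends C2 and C7 at its termini. The aromatic ring and the ester group stand outside the bonds that change.

The product `[CH2:8]=[CH:1][CH2:7][CH2:2][C:3](=[O:6])c1ccc(C(=O)OC)cc1` is an aryl ketone with a terminal alkene on its chain, and comparing it with the reactant says what must happen. C2-C7 forms and O6-C8 breaks. C3-O6 and C8-C1 each rise to a double bond, while C2-C3 and C1-C7 each drop to a single bond.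

The saddle point of this step and the minima on both sides were optimised at B3LYP-D3(BJ)/def2-SVP, and at the saddle point the reacting atoms form a ring of six atoms, a boat. The other levels considered here, B3LYP-D3(BJ)/def2-TZVP, M06-2X/def2-TZVP and ωB97X-D/def2-TZVP, are single points on those structures. How high does this saddle point stand above the reactant, and how far does that number differ from level to level? What separates the two minima at each level?

Energies are given in electronic energy at B3LYP-D3(BJ)/def2-SVP in the gas phase, unless something else is named, and a barrier is counted from the reactant at its lowest located minimum. The shifts come first, and each of the two levels treated here differs from the geometry's own in functional and in basis set. Going from B3LYP-D3(BJ)/def2-SVP to M06-2X/def2-TZVP//B3LYP-D3(BJ)/def2-SVP, in electronic energy in the gas phase, raises the barrier, counted from the reactant at its lowest located minimum, by 7.0 kcal/mol. Next in the sequence, going from B3LYP-D3(BJ)/def2-SVP to ωB97X-D/def2-TZVP//B3LYP-D3(BJ)/def2-SVP, in electronic energy in the gas phase, raises the barrier, counted from the reactant at its lowest located minimum, by 5.9 kcal/mol.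

What, then, are the barriers themselves? For this saddle point and its reactant, the barrier in electronic energy above the reactant at its lowest located minimum in the gas phase, always with the saddle point and the minima on both sides as optimised at B3LYP-D3(BJ)/def2-SVP, comes to 28.0 kcal/mol at B3LYP-D3(BJ)/def2-SVP, 27.0 kcal/mol at B3LYP-D3(BJ)/def2-TZVP, 35.0 kcal/mol at M06-2X/def2-TZVP and 33.9 kcal/mol at ωB97X-D/def2-TZVP.

Now the two minima alone, the reactant and the aryl ketone. The geometry's own level has a reaction energy of -19.3 kcal/mol in electronic energy between the separate, relaxed molecules of the two sides at B3LYP-D3(BJ)/def2-SVP in the gas phase. Next stands a reaction energy of -18.8 kcal/mol in electronic energy between the separate, relaxed molecules of the two sides at B3LYP-D3(BJ)/def2-TZVP//B3LYP-D3(BJ)/def2-SVP in the gas phase. Then comes a reaction energy of -17.1 kcal/mol in electronic energy between the separate, relaxed molecules of the two sides at M06-2X/def2-TZVP//B3LYP-D3(BJ)/def2-SVP in the gas phase. The series closes with a reaction energy of -20.8 kcal/mol in electronic energy between the separate, relaxed molecules of the two sides at ωB97X-D/def2-TZVP//B3LYP-D3(BJ)/def2-SVP in the gas phase.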